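`O=[C:9]1[CH2:7][C@@H:8](c2ccccn2)[O:5]1>>O=[C:9]=[O:5].c1ccc([CH:8]=[CH2:7])nc1`

`CCC[C@H:8]1[CH2:7][C:9](=O)[O:5]1>>CCC[CH:8]=[CH2:7].O=[C:9]=[O:5]`

Read from left to right, both reactions drawn here are of one class: each is a loss of carbon dioxide from a beta-lactone ([2+2] cycloreversion to an alkene).

A single group separates the two structures: the substituent on C8 is a pyridine ring in the 2-pyridyl member and a straight chain of three carbons in the propyl member. The lactone ring and its atoms are common to both. Each reactant contains a four-membered ring. That ring runs from O5 to C9, on to C7, on to C8 and back to O5. C9 is the carbonyl carbon and bears the exocyclic oxygen, C7 is a methylene, and C8 carries one hydrogen and the varied group. C8 is a stereocentre in each reactant as drawn, and the alkene has none. In both reactions two ring bonds break, C7-C9 and C8-O5, and no atoms that stand apart in the reactant become bonded. C7-C8 rises to a double bond, and O5-C9 rises to a double bond. The varied group sits directly on C8, an atom at which a bond breaks. In the 2-pyridyl member it is joined through the ring carbon next to the ring nitrogen, and that nitrogen stands two bonds from C8. In the propyl member it is joined through the end methylene of the chain. One product of both reactions is carbon dioxide, made of C9, O5 and the carbonyl oxygen. The other is an alkene that keeps the varied group on C8, with C7 as its methylene end.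

One set of geometries, from the gas phase, serves both media; the two barriers have one kind of zero: the reactant at its lowest located minimum; a gap is called only where it is larger than 1.0 kcal/mol; the barriers are told in electronic energy, all of them at B3LYP-D3(BJ)/def2-SVP. The 2-pyridyl member comes to a barrier of 34.4 kcal/mol in the gas phase, the propyl member to one of 36.0 kcal/mol; between the two lies a gap of 1.6 kcal/mol, the 2-pyridyl member being the lower. In a conductor-like polarizable continuum model of toluene the barrier is 31.9 kcal/mol for the 2-pyridyl member and 34.5 kcal/mol for the propyl member; between the two lies a gap of 2.6 kcal/mol, the 2-pyridyl member being the lower. Going from the gas phase to the conductor-like model of toluene, the barrier of the 2-pyridyl member moves by -2.5 kcal/mol, that of the propyl member by -1.5 kcal/mol; the gap, the propyl member's barrier less the 2-pyridyl member's, goes from +1.6 kcal/mol to +2.6 kcal/mol: a move of 1.0 kcal/mol. Taking the counted pairs of the class together, 196 pairs of 106 reactions, a single barrier moves by a median of 2.2 kcal/mol, the gap of a pair by a median of 0.8 kcal/mol, signs left aside; eight of ten gaps keep within 1.6 kcal/mol; among the 151 pairs with a called gap in the gas phase the order is the same in the conductor-like model of toluene for 145, the other way round for none and too close to call for 6; this pair is one of those counted. Should a further pair of this class come up, the gap in the gas phase stands for the gap in the conductor-like model of toluene, give or take 1.6 kcal/mol in eight cases of ten; the barriers themselves move at least twice as far: 2.2 kcal/mol in the median against 0.8 kcal/mol; the 1.6 kcal/mol comes from the spread of the gaps' moves and holds nothing of the error of the continuum model. This pair's own move of the gap, 1.0 kcal/mol, lies within the 1.6 kcal/mol of eight in ten; the 2-pyridyl member has the lower barrier in the gas phase and in the conductor-like model of toluene alike: the order holds.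

How often such an estimate holds was counted on some computed cases of the class; for further cases it may hold less often.

With the geometries unchanged, a better level, ωB97M-V/def2-TZVP, gives gas-phase barriers of 41.6 kcal/mol for the 2-pyridyl member and 40.5 kcal/mol for the propyl member. By those values the propyl member has the lower barrier, the reverse of the order found above. In toluene, by the same solvent shifts as above, they become 39.1 kcal/mol for the 2-pyridyl member and 39.0 kcal/mol for the propyl member, so there the two barriers are too close to rank.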